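`c1ccc(-c2ccccc2[C:9]2=[CH:3][C:7](=[O:8])[C:1](=[O:4])[O:10]2)cc1`

On the five-membered ring of the reactant, C9 carries a phenyl ring that has a second phenyl ring on the carbon next to the point of attachment, and the neighbouring ring atom C3 carries a single hydrogen: `c1ccc(-c2ccccc2[C:9]2=[CH:3][C:7](=[O:8])[C:1](=[O:4])[O:10]2)cc1>>c1ccc(-c2ccccc2[C:9]([CH:3]=[C:7]=[O:8])=[O:10])cc1.[C-:1]#[O+:4]`. As drawn, from left to right, this step is a loss of carbon monoxide from a furan-2,3-dione to an alpha-oxoketene.

The five ring atoms are O10, C1, C7, C3 and C9. O10 is the ring oxygen, bonded to C9 on one side and to C1 on the other. C1 is the carbonyl carbon of a cyclic ester and bears O4. Its ring neighbour C7 is a ketone carbon and bears O8, which places the two carbonyl groups side by side. Two bonds break, O10-C1 and C1-C7, and both belong to C1. That carbon departs with O4 as carbon monoxide, where C1-O4 is drawn as a triple bond, with a formal negative charge on C1 and a formal positive charge on O4. O10-C9 rises to a double bond, giving a ketone carbonyl on the carbon that bears the aryl group. C3-C9 drops to a single bond. C7-C3 rises to a double bond, and C7 becomes the middle carbon of a ketene, flanked by C3 and O8. The organic product is an open chain, running from the aryl group through C9 and C3 to C7.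

No structure was relaxed in a solvent model: each such model acts on the gas-phase geometries as they are; as its zero a barrier has the reactant at its lowest located minimum; the barriers told here are electronic energies, all at B3LYP-D3(BJ)/def2-SVP. For this step a barrier of 28.6 kcal/mol in the gas phase stands beside one of 30.2 kcal/mol in a conductor-like polarizable continuum model of toluene: a change of +1.6 kcal/mol. With 368 steps of this class counted, eight of ten shifts lie from +0.9 kcal/mol to +2.0 kcal/mol, around a median of +1.7 kcal/mol; this step is one of the counted; it lies within that span. Turning to a further step of this class, the class's rule gives that step's barrier in the conductor-like model of toluene as the one in the gas phase plus 1.7 kcal/mol; the margin that goes with the estimate is 0.8 kcal/mol (so far does the span reach from its median); the margin is on the shift alone, not on how true the continuum model is. Taking this step as the case, 28.6 kcal/mol plus 1.7 kcal/mol is 30.3 kcal/mol; in the conductor-like model of toluene the calculation finds 30.2 kcal/mol; the gap, 0.1 kcal/mol, lies inside the margin; had nothing been added, 1.6 kcal/mol would lie between the two.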